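I start with the structures: `Clc1ccc([CH:3]=[N+:2]=[N-:6])cc1.N#CC[C:5]#[CH:7]>>N#CC[C:5]1=[CH:7][C@H:3](c2ccc(Cl)cc2)[N:2]=[N:6]1`. On the left, C3 carries one hydrogen and a chlorophenyl ring, with the chlorine para to C3. C3 is bonded to N2, and N2 is bonded to the terminal N6. In the second molecule, C7 is the alkyne end with its hydrogen. C5 is the inner alkyne carbon, and it carries a methylene group that leads to the cyano group. On the right, C3 is bonded to C7 and N6 is bonded to C5. So two bonds form: C3-C7 and N6-C5. C3-N2 drops to a single bond. C7-C5 is drawn triple on the left and double on the right.

As drawn, from left to right, this step is a 1,3-dipolar cycloaddition of a diazo compound to an alkyne.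

I fix the geometry now. The saddle point and the minima on both sides were optimised at B3LYP-D3(BJ)/def2-SVP, and every other level here is a single point on those structures. At the saddle point the reacting atoms form a ring of five atoms. I have one step and one saddle point, and the open questions are plain. What does each level do to the barrier? How high is the barrier at each level? What is the reaction energy at each?

What follows is electronic energy at B3LYP-D3(BJ)/def2-SVP in the gas phase wherever nothing else is named, with each barrier counted from the separated molecules.

I begin with the dispersion term. At B3LYP-D3(BJ)/def2-SVP, in electronic energy, the D3(BJ) dispersion term lowers the barrier, counted from the separated molecules, by 6.2 kcal/mol. I commit to that figure and move to the next level. Here, in electronic energy in the gas phase, the change from B3LYP-D3(BJ)/def2-SVP to B3LYP/6-31G(d)//B3LYP-D3(BJ)/def2-SVP raises the barrier, counted from the separated molecules, by 4.6 kcal/mol. Now I take a new functional name and a new basis set together. Here, in electronic energy in the gas phase, the change from B3LYP-D3(BJ)/def2-SVP to M06-2X/6-311+G(d,p)//B3LYP-D3(BJ)/def2-SVP raises the barrier, counted from the separated molecules, by 3.4 kcal/mol. Then, in electronic energy in the gas phase, the change from B3LYP-D3(BJ)/def2-SVP to ωB97X-D/def2-SVP//B3LYP-D3(BJ)/def2-SVP raises the barrier, counted from the separated molecules, by 3.1 kcal/mol. Finally, in electronic energy in the gas phase, the change from B3LYP-D3(BJ)/def2-SVP to ωB97X-D/def2-TZVP//B3LYP-D3(BJ)/def2-SVP raises the barrier, counted from the separated molecules, by 5.5 kcal/mol.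

With the shifts settled, I turn to the barriers themselves, in the same order. The saddle point carries an 11.1 kcal/mol barrier at B3LYP-D3(BJ)/def2-SVP in the gas phase, in electronic energy, above the separated molecules. Next comes a 17.3 kcal/mol barrier at B3LYP/def2-SVP//B3LYP-D3(BJ)/def2-SVP in the gas phase, in electronic energy, above the separated molecules. I write down a 15.7 kcal/mol barrier at B3LYP/6-31G(d)//B3LYP-D3(BJ)/def2-SVP in the gas phase, in electronic energy, above the separated molecules. Then comes a 14.5 kcal/mol barrier at M06-2X/6-311+G(d,p)//B3LYP-D3(BJ)/def2-SVP in the gas phase, in electronic energy, above the separated molecules. Then stands a 14.2 kcal/mol barrier at ωB97X-D/def2-SVP//B3LYP-D3(BJ)/def2-SVP in the gas phase, in electronic energy, above the separated molecules. Finally I note a 16.6 kcal/mol barrier at ωB97X-D/def2-TZVP//B3LYP-D3(BJ)/def2-SVP in the gas phase, in electronic energy, above the separated molecules.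

Now the reaction energies, with the levels in the same order again. The step carries a -52.1 kcal/mol reaction energy at B3LYP-D3(BJ)/def2-SVP in the gas phase, in electronic energy, between the separate, relaxed molecules of the two sides. Next comes a -45.6 kcal/mol reaction energy at B3LYP/def2-SVP//B3LYP-D3(BJ)/def2-SVP in the gas phase, in electronic energy, between the separate, relaxed molecules of the two sides. I write down a -49.8 kcal/mol reaction energy at B3LYP/6-31G(d)//B3LYP-D3(BJ)/def2-SVP in the gas phase, in electronic energy, between the separate, relaxed molecules of the two sides. Then comes a -53.2 kcal/mol reaction energy at M06-2X/6-311+G(d,p)//B3LYP-D3(BJ)/def2-SVP in the gas phase, in electronic energy, between the separate, relaxed molecules of the two sides. Then stands a -58.7 kcal/mol reaction energy at ωB97X-D/def2-SVP//B3LYP-D3(BJ)/def2-SVP in the gas phase, in electronic energy, between the separate, relaxed molecules of the two sides. Finally I note a -54.5 kcal/mol reaction energy at ωB97X-D/def2-TZVP//B3LYP-D3(BJ)/def2-SVP in the gas phase, in electronic energy, between the separate, relaxed molecules of the two sides.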